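The cyclopropyl member: `CC(C)(C1CC1)[C:8]#[CH:3].C[BH:1]C>>CC(C)(C1CC1)[C:8](=[CH2:3])[B:1](C)C`. The ethyl member: `CCC(C)(C)[C:8]#[CH:3].C[BH:1]C>>CCC(C)(C)[C:8](=[CH2:3])[B:1](C)C`. The pair shown is made of two reactions of a single class: each time, from left to right as drawn, a hydroboration of an alkyne by a free monomeric borane, boron and hydrogen adding to one side over four centres.

One change separates the two: the cyclopropyl member carries a three-membered ring where the ethyl member carries a two-carbon chain. On the left-hand side, each member has two molecules. One is a terminal alkyne, with C8 triply bonded to C3, and C3 ending the chain with its hydrogen. The other, shared by both members, is a borane: boron B1 bearing two methyl groups and the hydrogen H1. On the right-hand side, each member has one molecule, an alkene with a methylene end. New on the right, in both members: the C8-B1 bond and the C3-H1 bond. Gone: the B1-H1 bond. C8-C3 is triple on the left and double on the right. The changed group is on none of these atoms. On the left it hangs on a quaternary carbon that also bears two methyl groups and is bonded to C8, which places the group one atom away from C8. On the right that quaternary carbon is bonded to C8, now the carbon holding B1, and the group again stands one atom away from C8.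

Right-hand side less left-hand side, taken between the separate, relaxed molecules of the two sides: that is either member's reaction energy; lower means more negative or less positive, and a lower member is named only where the two differ by more than 1.0 kcal/mol; the four reaction energies are computed at B3LYP-D3(BJ)/def2-SVP for the gas phase; the four numbers rest on the structures optimised at B3LYP-D3(BJ)/def2-SVP, on which the harmonic frequencies are computed at the same level; in the free energies the temperature is 298.15 K and each molecule is an ideal gas at 1 atm; both reactions join two molecules into one; the entropy lost with the free motion of two molecules enters only the free energy, with a plus sign. In electronic energy the cyclopropyl member shows a reaction energy of -46.5 kcal/mol, the ethyl member one of -47.7 kcal/mol; the difference comes to 1.2 kcal/mol, and the lower value belongs to the ethyl member. The cyclopropyl member has a reaction energy of -29.8 kcal/mol in free energy, the ethyl member one of -31.8 kcal/mol; the two differ by 2.0 kcal/mol, with the ethyl member the lower. Run the ethyl member's reaction forwards and the cyclopropyl member's backwards, on paper: the energy of that exchange is the ethyl member's reaction energy less the cyclopropyl member's. Between electronic energy and free energy the shifts in reaction energy are +16.7 kcal/mol for the cyclopropyl member, +15.9 kcal/mol for the ethyl member; with its sign, the difference is -1.2 kcal/mol before and -2.0 kcal/mol after the change, 0.8 kcal/mol apart. From 68 reactions of this class 90 pairs were formed and counted: this change of the kind of energy shifts a reaction energy by 15.7 kcal/mol and the difference within a pair by 0.4 kcal/mol, median sizes; in eight pairs out of ten the difference changes by at most 0.8 kcal/mol; of 57 pairs with a lower member in electronic energy, that member is still the lower in free energy in 54, the other one in none, and the call is too close in 3; this pair is one of the pairs counted for the class. Looking ahead to the next pair of this class, estimate the difference in free energy by the one in electronic energy; eight times out of ten the two lie within 0.8 kcal/mol; in 54 of the 57 ranked pairs the lower member stays the same; a difference changes by 0.4 kcal/mol in the median, a reaction energy on its own shifts by 15.7 kcal/mol: at least twice as much; what is measured is the change of the kind of energy, not the error of the harmonic treatment. Held against that rule, this pair's difference changes by 0.8 kcal/mol, within the rule's 0.8 kcal/mol; and the ethyl member keeps the lower reaction energy from electronic energy to free energy.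

How often such an estimate holds was counted on some computed cases of the class; for further cases it may hold less often.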